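The question: how does the open-chain hydrocarbon in `CC[C:5](/[CH:9]=[CH:3]/CCC[CH:4]=[CH2:2])=[CH2:8]>>CC[C:5]1=[CH:9][C@@H:3]2CCC[C@@H:4]2[CH2:2][CH2:8]1` close its two rings, and how high is the barrier on the way?

C5 carries an ethyl group and stands between the methylene end C8 and C9. C5 is double-bonded to C8, and C9 is double-bonded to C3. C3 carries a chain of three methylene groups, and that chain ends at C4, which is double-bonded to the methylene end C2. The drawn product holds a five-membered ring fused to a six-membered ring, and its remaining double bond lies in the six-membered ring. Two bonds form, C3-C4 and C8-C2. C9-C5 rises to a double bond, C3-C9 and C5-C8 drop to single bonds, and C4-C2 drops to a single bond. The ethyl group stays on C5.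

As drawn, from left to right, this step is an intramolecular Diels-Alder reaction.

The forecaster reasoned that neither the alkene C4-C2 nor the four carbons C8, C5, C9 and C3 carried an activating polar group. It reasoned that no donor-acceptor pairing would lower the barrier, and it expected help only from the tether keeping C4 and C2 near the other four carbons. It concluded that the barrier should be that of an unactivated thermal reaction. The forecaster reasoned that both new bonds joined carbon atoms of similar electronic character, so the path should run in a single stage with one transition state and no intermediate. The forecaster expected C3-C4 to change before C8-C2 since the tether would pull C3 and C4 into range. The forecaster judged that the transition state should sit midway between reactant and product, with both new bonds formed in part.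

Now the path. Unless something else is named, an energy here is an electronic energy at B3LYP-D3(BJ)/def2-SVP in the gas phase and a barrier is counted from the minimum at the reactant end of the path. Bond orders are Wiberg bond orders in the IAO basis and charges are IAO charges.

For C3-C4 and C8-C2, at 24% of the stretch of the path in which the bonds change, the electronic energy at B3LYP-D3(BJ)/def2-SVP in the gas phase is 14.9 kcal/mol above the minimum at the reactant end of the path, with C3-C4 at 2.51 Å (bond order 0.12), C8-C2 at 2.42 Å (0.17).

Where does the transition state lie? The transition state is reached at 44% of the stretch of the path in which the bonds change. The blind forecast that the transition state would be central does not hold: judged by how far the bond changes have come at the transition state, 36% on average (under 40% early, over 60% late), the transition state is early; the per cent of the stretch says where it lies on the way, which is another measure.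

How high is the barrier? It comes out as a 24.7 kcal/mol barrier in electronic energy above the minimum at the reactant end of the path at ωB97M-V/def2-TZVP//B3LYP-D3(BJ)/def2-SVP in the gas phase and a 19.1 kcal/mol barrier in electronic energy above the minimum at the reactant end of the path at B3LYP-D3(BJ)/def2-SVP in the gas phase. The blind forecast of 25.0 kcal/mol for the barrier in electronic energy above the minimum at the reactant end of the path at B3LYP-D3(BJ)/def2-SVP in the gas phase was 5.9 kcal/mol too high.

Do the two new bonds change together or one after the other? C3-C4 has made half of its change by 55% of the stretch of the path in which the bonds change, and C8-C2 has made half of its change by 50% of that stretch. The blind forecast that C3-C4 would change before C8-C2 along the path stays open: the calculation does not settle it. On the shape of the path, the forecast that the path would run in one stage holds: the path has a single stage.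

Returning to C8-C2 and C3-C4, at 77% of the stretch of the path in which the bonds change, the electronic energy at B3LYP-D3(BJ)/def2-SVP in the gas phase is 2.3 kcal/mol below the minimum at the reactant end of the path, with C3-C4 at 1.99 Å (bond order 0.77), C8-C2 at 1.79 Å (0.88).

At 77% of that stretch the path is not yet at its end: the energy there lies 36.7 kcal/mol above the minimum at the product end of the path. The calculation gives a -39.0 kcal/mol reaction energy in electronic energy between the minima at the two ends of the path at B3LYP-D3(BJ)/def2-SVP in the gas phase.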